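I start with the drawing: `c1cc[n:8]cc1.CO[CH2:5][Br:1]>>CO[CH2:5][n+:8]1ccccc1.[Br-:1]`. N8 is a ring atom with a ring carbon on each side. It carries no substituent as drawn. C5 is a methylene carbon. It holds Br1 on one side and the methoxy oxygen on the other. Those are the neighbours of the reacting atoms, and I fix them in my mind. Now the change. N8-C5 forms. C5-Br1 breaks. In the product N8 bears a formal positive charge and Br1 ends as bromide. As drawn, from left to right, this step is a Menshutkin-type alkylation of an azine at nitrogen by an alkyl halide.

How high is the saddle point between these two sides? Which kind of energy do I quote it in? From which zero do I count? I settle the convention now. Unless something else is named, an energy here is an electronic energy at ωB97M-V/def2-TZVP on geometries from B3LYP-D3(BJ)/ma-def2-SVP (with p functions on hydrogen) in a conductor-like polarizable continuum model of acetonitrile, and a barrier is counted from the separated molecules; the geometries were optimised in that medium too.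

I begin with the plain case. This step has a barrier in electronic energy above the separated molecules at ωB97M-V/def2-TZVP//B3LYP-D3(BJ)/ma-def2-SVP (with p functions on hydrogen) in a conductor-like polarizable continuum model of acetonitrile that comes to 5.0 kcal/mol. I hold that as my base and go on by kind of energy, one at a time. Zero-point energy is next, and I write down a barrier in electronic energy with zero-point energy above the separated molecules at ωB97M-V/def2-TZVP//B3LYP-D3(BJ)/ma-def2-SVP (with p functions on hydrogen) in a conductor-like polarizable continuum model of acetonitrile that comes to 5.2 kcal/mol. Enthalpy comes then, with a barrier in enthalpy above the separated molecules at ωB97M-V/def2-TZVP//B3LYP-D3(BJ)/ma-def2-SVP (with p functions on hydrogen) in a conductor-like polarizable continuum model of acetonitrile that comes to 5.7 kcal/mol. Free energy is the next kind, and the calculation finds a barrier in free energy (harmonic, 1 atm) above the separated molecules at ωB97M-V/def2-TZVP//B3LYP-D3(BJ)/ma-def2-SVP (with p functions on hydrogen) in a conductor-like polarizable continuum model of acetonitrile that comes to 14.5 kcal/mol. The low modes get their own treatment, and I note a barrier in free energy (low modes after Grimme, 1 atm) above the separated molecules at ωB97M-V/def2-TZVP//B3LYP-D3(BJ)/ma-def2-SVP (with p functions on hydrogen) in a conductor-like polarizable continuum model of acetonitrile that comes to 16.3 kcal/mol.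

One setting is still open. The standard state of a dissolved species is the reference concentration or pressure at which its free energy is quoted. I switch it and keep the harmonic modes, which leaves a barrier in free energy (harmonic, 1 M) above the separated molecules at ωB97M-V/def2-TZVP//B3LYP-D3(BJ)/ma-def2-SVP (with p functions on hydrogen) in a conductor-like polarizable continuum model of acetonitrile that comes to 12.7 kcal/mol. With the low modes treated again, I write down a barrier in free energy (low modes after Grimme, 1 M) above the separated molecules at ωB97M-V/def2-TZVP//B3LYP-D3(BJ)/ma-def2-SVP (with p functions on hydrogen) in a conductor-like polarizable continuum model of acetonitrile that comes to 14.4 kcal/mol.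

Now the zero. Two partners can also be counted from the complex they form. From that complex I get a barrier in electronic energy above the complex of the two partners at ωB97M-V/def2-TZVP//B3LYP-D3(BJ)/ma-def2-SVP (with p functions on hydrogen) in a conductor-like polarizable continuum model of acetonitrile that comes to 7.2 kcal/mol. The same saddle point also carries a barrier in free energy (low modes after Grimme, 1 M) above the complex of the two partners at ωB97M-V/def2-TZVP//B3LYP-D3(BJ)/ma-def2-SVP (with p functions on hydrogen) in a conductor-like polarizable continuum model of acetonitrile that comes to 7.7 kcal/mol. How far apart do the two zeros lie? Counted from the complex of the two partners the barrier in electronic energy at B3LYP-D3(BJ)/ma-def2-SVP (with p functions on hydrogen) in a conductor-like polarizable continuum model of acetonitrile is 2.4 kcal/mol higher than counted from the separated molecules. Keep basis-set superposition in mind: with a double-zeta basis, partners that sit close use each other's basis functions, so the complex and the saddle point both come out a few kcal/mol too low relative to the separated molecules.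

Last question: where does the step lead? The path ends with a reaction energy in electronic energy between the minima at the two ends of the path at B3LYP-D3(BJ)/ma-def2-SVP (with p functions on hydrogen) in a conductor-like polarizable continuum model of acetonitrile that comes to -23.2 kcal/mol. The step also shows a reaction energy in electronic energy between the minima at the two ends of the path at ωB97M-V/def2-TZVP//B3LYP-D3(BJ)/ma-def2-SVP (with p functions on hydrogen) in a conductor-like polarizable continuum model of acetonitrile that comes to -20.6 kcal/mol.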